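Reading off `CC(C)/[CH:4]=[CH:1]/[CH2:3][Se@:8](C)=[O:6]>>CC(C)[C@H:4]([CH:1]=[CH2:3])[O:6][Se:8]C`: an isopropyl group sits on C4, and C4 is one end of a double bond to C1, with one hydrogen on each of the two. C1 carries a methylene carbon, C3, and C3 is bonded to selenium, Se8. Se8 carries a methyl group and a doubly bonded oxygen, O6. The reactant is an open chain with that selenium-oxygen unit at its end. The five atoms C4, C1, C3, Se8 and O6 form the ring of the transition state. C4-O6 forms and C3-Se8 breaks in the same step. C4-C1 drops to a single bond, C1-C3 rises to a double bond, and Se8-O6 drops to a single bond. What is new in the product: C4 bears oxygen, C3 is a terminal methylene, and Se8 has two bonds, to O6 and to its methyl group.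

A card (the numbers of one class's reactions, counted together) of this reaction's class rests on 33 reactions that we have computed ourselves; each is, as drawn, a [2,3]-sigmatropic rearrangement of an allylic sulfoxide or selenoxide (the Mislow-Evans type); without exception they start from allyl methyl selenoxide, or an allyl methyl selenoxide with a group on the middle carbon or an (E) group on the far end carbon of the allyl part. The setting: electronic energy, ωB97M-V/def2-TZVP//B3LYP-D3(BJ)/def2-SVP, the gas phase; a barrier is measured from the minimum at the reactant end of the path. The card's median barrier is 16.5 kcal/mol, and eight of ten of its barriers lie between 14.9 kcal/mol and 19.0 kcal/mol. The card's test on itself: each member is left out in turn and given the median of the others; the mean absolute error is 1.3 kcal/mol, and 82% of the estimates lie within two kcal/mol. Left out in its turn, this reaction is given 16.6 kcal/mol. For this reaction the calculation gives a barrier of 15.1 kcal/mol. Among the card's barriers this one lies inside the span that holds eight of ten. The estimate is 1.5 kcal/mol too high; this miss is about as large as the card's mean error, 1.3 kcal/mol. At the saddle point, the card has C4-O6 between 2.06 Å and 2.15 Å in eight of ten reactions and estimates 2.12 Å; calculated: 2.15 Å; the card has C3-Se8 between 2.42 Å and 2.60 Å in eight of ten reactions and estimates 2.51 Å; calculated: 2.49 Å.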